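The forecaster's first thought on seeing the structures concerned how the ends of the two molecules would pair. The reaction as drawn is `CC[C:8]([CH:9]=[CH2:3])=[CH2:1].C=CC(=O)[CH:5]=[CH2:6]>>C=CC(=O)[C@H:5]1[CH2:1][C:8](CC)=[CH:9][CH2:3][CH2:6]1`. As drawn, from left to right, this step is a Diels-Alder reaction. Partner A is `[CH2:3]=[CH:9][C:8](=[CH2:1])CC`, which bears C1, C3, C8 and C9, and partner B is `C=CC(=O)[CH:5]=[CH2:6]`, which bears C5 and C6. In the drawing, two bonds form, C3-C6 and C1-C5, and a ring of six atoms closes in the product. C9-C8 rises to a double bond, C3-C9 and C8-C1 each drop to a single bond, and C6-C5 drops to a single bond as well. The ethyl group stays on C8, and the carbonyl group with its second vinyl arm stays on C5.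

The forecaster reasoned that the ethyl group on C8 would make C1 the more electron-rich end of partner A. It reasoned that the ketone on C5 would make C6 the more electrophilic end of partner B. The best electronic match would therefore pair C1 with C6. The forecaster concluded that joining C1 to C5 and C3 to C6 would be the less favoured pairing, so the barrier should sit a little above that of the best-matched path. Because the carbonyl stands on C5, the forecaster expected bond formation at C6 to run ahead and C3-C6 to be noticeably shorter than C1-C5. With both forming bonds still long, the transition state should lie around the middle of the path.

The calculation locates a saddle point with a single imaginary frequency of 439i cm-1. Traced from that point to both ends, the path runs in one stage. The forming bonds are the natural place to begin. The optimised structure has a C3-C6 distance of 2.04 Å at the transition state. The forecast of 2.16 Å for C3-C6 was 0.12 Å too long, which counts as a hit. The other forming bond shows a C1-C5 distance of 2.57 Å. The forecast of 2.32 Å for C1-C5 was 0.25 Å too short. The path closes with a C3-C6 distance of 1.55 Å at the product end of the path and a C1-C5 distance of 1.56 Å.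

How far each bond has come needs a measure: by bond order is meant the Wiberg bond order in the IAO basis, by charge the IAO charge, at B3LYP-D3(BJ)/def2-SVP. The saddle point has C3-C6 with a bond order of 0.48 at the transition state and C1-C5 with a bond order of 0.21. Within partner A the same structure has C9-C8 with a bond order of 1.32, C3-C9 with a bond order of 1.44 and C8-C1 with a bond order of 1.56. Within partner B it has C6-C5 with a bond order of 1.43. In the motion across the saddle, C3-C6 makes up 80% of the stretching of the two forming bonds in the imaginary mode, and C1-C5 makes up 20% of the stretching of the two forming bonds in the imaginary mode. Over the whole path, C3-C6 has made 48% of its change in bond order at the transition state, and C1-C5 has made 22% of its change in bond order. The two forming bonds have made 35% of their change in bond order on average. The blind forecast that the transition state would be central does not hold: the saddle point is early.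

Of the two possible pairings of frontier orbitals, the gap from the HOMO of partner A to the LUMO of partner B at B3LYP-D3(BJ)/def2-SVP, 4.1 eV, is smaller than the gap from the HOMO of partner B to the LUMO of partner A at B3LYP-D3(BJ)/def2-SVP, 6.3 eV. The remaining questions concern energy. For these, what follows is electronic energy with zero-point energy at ωB97M-V/def2-TZVP on geometries from B3LYP-D3(BJ)/def2-SVP in the gas phase, with each barrier counted from the separated molecules, wherever nothing else is named. Reaching the saddle-point geometry costs each partner energy, and the electronic distortion energy of partner B at B3LYP-D3(BJ)/def2-SVP in the gas phase, 9.7 kcal/mol, is smaller than that of partner A, 18.1 kcal/mol. The 18.1 kcal/mol of electronic energy to distort partner A, the 9.7 kcal/mol of electronic energy to distort partner B and the electronic interaction energy of -21.5 kcal/mol between them add up to the barrier of 6.3 kcal/mol in electronic energy above the separated molecules at B3LYP-D3(BJ)/def2-SVP in the gas phase. Solvent enters through continuum models. The barrier, counted from the separated molecules, moves by 0.2 kcal/mol on the way from the gas phase into the SMD (solvation model based on density) continuum model of acetonitrile, at B3LYP-D3(BJ)/def2-SVP, in electronic energy: the two values count as about the same. The barrier, counted from the separated molecules, moves by 0.5 kcal/mol on the way from the gas phase into the SMD (solvation model based on density) continuum model of toluene, at B3LYP-D3(BJ)/def2-SVP, in electronic energy: the two values count as about the same. The step as a whole comes with a reaction energy that comes to -42.0 kcal/mol between the separate, relaxed molecules of the two sides, in electronic energy with zero-point energy at ωB97M-V/def2-TZVP//B3LYP-D3(BJ)/def2-SVP in the gas phase. The height of the barrier comes last. On the geometries optimised at B3LYP-D3(BJ)/def2-SVP, the saddle point's and those of the minima on both sides, the barrier in electronic energy with zero-point energy above the separated molecules in the gas phase comes to 8.0 kcal/mol at B3LYP-D3(BJ)/def2-SVP, 10.9 kcal/mol at M06-2X/6-31G(d), 8.8 kcal/mol at PBE0-D3(BJ)/def2-TZVP, 15.8 kcal/mol at ωB97X-D/def2-TZVP and 15.2 kcal/mol at ωB97M-V/def2-TZVP. The blind forecast of 18.5 kcal/mol for the barrier in electronic energy with zero-point energy above the separated molecules at ωB97M-V/def2-TZVP//B3LYP-D3(BJ)/def2-SVP in the gas phase was 3.3 kcal/mol too high.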